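Which bonds have to be made and broken in `CC(C)C[C:7](=O)[O:8]/[CH:4]=[CH:2]\[CH:5]=[N:6]\C>>CC(C)C[C:7](=O)[N:6](C)/[CH:5]=[CH:2]\[CH:4]=[O:8]`?

The step drawn here, read from left to right, is a 1,5-shift of an acyl group from oxygen to nitrogen.

N6-C7 forms as the new bond on the product side, and O8-C7 breaks. C7 is the one carbon that changes its partner.

What is the molecule on the left? It is an enol ester that also holds an imine. C7 is the carbonyl carbon of the ester, with a carbonyl oxygen and an isobutyl group on it, and O8 links it to C4. C4 is double-bonded to C2, C2 is singly bonded to C5, and C5 is double-bonded to N6. Each of these three carbons carries one hydrogen, and N6 carries a methyl group.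

What is the molecule on the right? It is an amide and an aldehyde in one chain. N6 now has three partners: the methyl group, C7 and C5. C4 is the aldehyde carbon, with O8 as its carbonyl oxygen.

What becomes of the bonds between N6 and O8? C5-C2 rises to a double bond, and C4-O8 rises to a double bond. N6-C5 drops to a single bond, and C2-C4 drops to a single bond.

Electronic energies in the gas phase are used throughout; only the level of the energy changes: the geometries are those of B3LYP-D3(BJ)/def2-SVP; each reaction energy is taken between the reactant and the product, each at its lowest located minimum. At B3LYP-D3(BJ)/def2-SVP this step's reaction energy is -7.9 kcal/mol; at ωB97M-V/def2-TZVP it is -5.2 kcal/mol: the reaction energy shifts by +2.7 kcal/mol. Over 156 counted steps of this class, shifts run from +0.7 kcal/mol to +3.4 kcal/mol in eight cases of ten, with a median of +2.6 kcal/mol; this step is among those counted and lies inside that span. For a further step of this class, the estimate of the reaction energy at ωB97M-V/def2-TZVP is the value at B3LYP-D3(BJ)/def2-SVP plus 2.6 kcal/mol, with a margin of 1.9 kcal/mol, that span's farthest reach from its median; the margin is on the shift between the two levels alone, not on how accurate either level is. Worked on this step, -7.9 kcal/mol plus 2.6 kcal/mol makes -5.3 kcal/mol, where ωB97M-V/def2-TZVP gives -5.2 kcal/mol; 0.1 kcal/mol apart, inside the margin.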